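Notes to self on this one, structures before anything else.

Groups as drawn. In `C/[N+:9]([CH2-:6])=[CH:1]\C#N` N9 carries a methyl group and the formal plus charge, and it has two other carbon neighbours, both of them reacting atoms. C6 is a methylene end with the formal minus charge and no further substituent. C1 holds one hydrogen and a cyano group, and it is joined to N9 by the drawn double bond. In `C[C:3](C#N)=[CH2:4]` C3 bears a methyl group and a cyano group, so it has no hydrogen at all. C4, at the other end of the double bond, is a plain methylene end.

The whole step as drawn: `C/[N+:9]([CH2-:6])=[CH:1]\C#N.C[C:3](C#N)=[CH2:4]>>C[N:9]1[CH2:6][C@:3](C)(C#N)[CH2:4][C@@H:1]1C#N`.

The step drawn here, read from left to right, is a 1,3-dipolar cycloaddition of an azomethine ylide to an alkene.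

Now the account, atom by atom. Two bonds form, C1-C4 and C6-C3. The pairing: C1, the carbon with the cyano group, goes to the unsubstituted methylene end C4, while C6, the unsubstituted end of the ylide, goes to C3, the carbon with the methyl and cyano groups. C4-C3 drops to a single bond. C6-N9 is drawn as a single line on both sides of the arrow, so the drawing alone says nothing about it.

Walking round the product `C[N:9]1[CH2:6][C@:3](C)(C#N)[CH2:4][C@@H:1]1C#N`: N9, C6, C3, C4, C1 and back to N9, a five-membered ring. N9 keeps its methyl group and now has three single bonds, with the formal charges gone from the drawing. C6 and C4 are both ring methylene groups. C3 has become a quaternary carbon, bonded to C6, C4, its methyl group and its cyano group. C1 keeps its hydrogen and its cyano group and is bonded to N9 and C4. So each cyano group stays on the carbon that carried it, and the two cyano-bearing ring carbons, C1 and C3, are both neighbours of C4. The product is drawn with defined configuration at both C1 and C3. The transition state of this step has the endo shape.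

At B3LYP-D3(BJ)/def2-SVP in the gas phase: electronic energies, counted from the complex of the two partners; a bond's progress is the share made of its change in Wiberg bond order between the path's two ends. This step's barrier is 3.7 kcal/mol and its reaction energy -41.1 kcal/mol. At the saddle point C1-C4 measures 2.31 Å (bond order 0.32) and C6-C3 measures 2.47 Å (bond order 0.22). 26%: so far, on the mean, the two forming bonds have come at the saddle point; over 258 steps of the class, computed alike, the median is 27%, and the middle eight tenths run from 20% to 30%: this step lies inside that span. Cut in two at their median reaction energy, -43.0 kcal/mol, these steps part so: the more downhill half has its saddle points at a median of 26%, the other half at 27%: in this class the two halves do not part clearly; this step is of the less downhill half. From class to class: of the 87 classes computed alike, the third whose median reaction energies are the most downhill (-107.9 kcal/mol to -31.5 kcal/mol) has its classes' saddle points at a median of 27%, the middle third 39%, the third at the uphill end (-9.5 kcal/mol to +39.7 kcal/mol) 51%; this step's class, at -43.0 kcal/mol, is of the first third; for related steps textbooks know this direction, the more downhill the earlier the saddle point, as the Hammond postulate. For steps of this kind the more reliable ωB97M-V/def2-TZVP puts the reaction energy about 9 kcal/mol lower than B3LYP-D3(BJ)/def2-SVP does, which would make it about -50 kcal/mol for this step. At ωB97M-V/def2-TZVP the median reaction energy for this step's class would be about -52 kcal/mol in place of -43.0 kcal/mol.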